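`C[N+:2](=[CH2:4])[N-:9]C(=O)C(F)(F)F.COC[CH:7]=[CH2:3]>>COC[C@@H:7]1[CH2:4][N:2](C)[N:9](C(=O)C(F)(F)F)[CH2:3]1`

`C[N+:2](=[CH2:4])[N-:9]C(=O)C(F)(F)F.C1CC1[CH:7]=[CH2:3]>>C[N:2]1[CH2:4][C@H:7](C2CC2)[CH2:3][N:9]1C(=O)C(F)(F)F`

Taken from left to right as drawn, each of the two reactions is a 1,3-dipolar cycloaddition of an azomethine imine to an alkene.

The single change between the two structures lies in the group on C7: the methoxymethyl member carries a methoxymethyl group there, the cyclopropyl member a cyclopropyl group, bonded through one of its ring carbons. On the left-hand side of each reaction stand two separate molecules. One is the azomethine imine, the same in both members: N2 bears a methyl group and a formal positive charge, is doubly bonded to the methylene carbon C4, and is singly bonded to N9, which bears a formal negative charge and a trifluoroacetyl group. The other is a terminal alkene, with C7 doubly bonded to the methylene carbon C3. On the right-hand side of each reaction stands one molecule, with a five-membered ring of C7, C4, N2, N9 and C3 and no formal charges. Two bonds are new on that side, in both members: C4-C7 forms and N9-C3 forms. No bond is gone outright; C4-N2 drops to a single bond and C7-C3 drops to a single bond. The varied group sits directly on C7, an atom whose bonds change: on the left-hand side on a carbon of the double bond, on the right-hand side on a ring carbon joined to C3 and C4.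

Reactants and products keep the structures optimised at B3LYP-D3(BJ)/def2-SVP, at whichever level their energy is computed; neither the kind of energy nor the medium changes: each number is an electronic reaction energy in the gas phase; lower means more negative or less positive, and a lower member is named only where the two differ by more than 1.0 kcal/mol; a reaction energy is, for both members, the difference between the separate, relaxed molecules of the two sides, left-hand side subtracted from right-hand side.

The methoxymethyl member's reaction energy at B3LYP-D3(BJ)/def2-SVP amounts to -46.8 kcal/mol, the cyclopropyl member's to -43.4 kcal/mol; the two differ by 3.4 kcal/mol, with the methoxymethyl member the lower.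

The methoxymethyl member has a reaction energy of -36.9 kcal/mol at B3LYP-D3(BJ)/def2-TZVP, the cyclopropyl member one of -34.4 kcal/mol; the methoxymethyl member's reaction energy is the lower of the two, by 2.5 kcal/mol.

Run the cyclopropyl member's reaction forwards and the methoxymethyl member's backwards, on paper: the energy of that exchange is the cyclopropyl member's reaction energy less the methoxymethyl member's.

The step from B3LYP-D3(BJ)/def2-SVP to B3LYP-D3(BJ)/def2-TZVP changes the reaction energy of the methoxymethyl member by +9.9 kcal/mol and that of the cyclopropyl member by +9.0 kcal/mol; the difference between the two changes by 0.9 kcal/mol, from +3.4 kcal/mol to +2.5 kcal/mol.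

For 288 counted pairs from 303 reactions of the class, 0.5 kcal/mol is the median size of a difference's change, 8.8 kcal/mol that of a reaction energy's shift; in eight pairs out of ten the change is 1.1 kcal/mol or less; of 200 pairs with a lower member at B3LYP-D3(BJ)/def2-SVP, that member is still the lower at B3LYP-D3(BJ)/def2-TZVP in 179, the other one in none, and the call is too close in 21; the pairs counted for the class include this pair.

If a further pair from the class is to be judged, take the difference at B3LYP-D3(BJ)/def2-TZVP to be its value at B3LYP-D3(BJ)/def2-SVP: within 1.1 kcal/mol of that value eight times out of ten; in 179 of the 200 ranked pairs the lower member stays the same; for a single reaction energy the median shift is 8.8 kcal/mol: at least twice a difference's 0.5 kcal/mol; whether either level is right in itself, these counts do not say.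

In this pair the difference changes by 0.9 kcal/mol, within the rule's 1.1 kcal/mol; at B3LYP-D3(BJ)/def2-SVP as at B3LYP-D3(BJ)/def2-TZVP, the lower reaction energy belongs to the methoxymethyl member.

How often such an estimate holds was counted on some computed cases of the class; for further cases it may hold less often.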